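`C[C:4](=O)[O:1][N-:9][C:5](=[O:7])[C:3]1(C2CC2)CCC1`

Start with the bonds that have to change, and keep them in your head for the whole hour: C3-N9 has to form, while C3-C5 and N9-O1 have to break. Here is the step as drawn, with labels on the reacting atoms: `C[C:4](=O)[O:1][N-:9][C:5](=[O:7])[C:3]1(C2CC2)CCC1>>C[C:4](=O)[O-:1].C1C[C:3](C2CC2)([N:9]=[C:5]=[O:7])C1`.

The step drawn here, read from left to right, is a Lossen rearrangement of an O-acyl hydroxamate anion to an isocyanate and a carboxylate ion.

Now read the left side with me. The anion has its negative charge on N9, and N9 is bonded to O1 on one side and to C5 on the other. O1 belongs to the acetoxy group, with C4 as its carbonyl carbon. C5 is a carbonyl carbon too, double-bonded to O7 and single-bonded to C3. C3 sits in a ring and bears a cyclopropyl group. The ring of the reactant has four members.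

Now the right side, where you see two species. O1 has gone off with C4 as a carboxylate, and it holds the negative charge there. In the other species N9 stands between C3 and C5, and O7 stays on C5. So C3 has changed partner, from C5 to N9, and C5-N9 rises to a double bond.

Three things remain open for you, and the calculation will settle them: the place of the transition state, its height, and the spacing of the bond changes. Now the conventions for the numbers: unless something else is named, an energy here is an electronic energy at B3LYP-D3(BJ)/ma-def2-SVP (with p functions on hydrogen) in a conductor-like polarizable continuum model of water and a barrier is counted from the minimum at the reactant end of the path; the geometries were optimised in that medium too. Bond orders are Wiberg bond orders in the IAO basis and charges are IAO charges.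

Where on the path does the transition state lie? The transition state comes at 38% of the stretch of the path in which the bonds change. How high is it? The calculation gives a barrier of 24.8 kcal/mol at B3LYP-D3(BJ)/ma-def2-SVP (with p functions on hydrogen) in a conductor-like polarizable continuum model of water, in electronic energy, above the minimum at the reactant end of the path. Right beside it stands a barrier of 29.0 kcal/mol at ωB97M-V/def2-TZVP//B3LYP-D3(BJ)/ma-def2-SVP (with p functions on hydrogen) in a conductor-like polarizable continuum model of water, in electronic energy, above the minimum at the reactant end of the path.

And how far have the bonds come at that saddle point, taken as a group? Early or late is judged here by the bond orders: on average the three forming and breaking bonds have come 46% of their way at the transition state (early under 40%, late over 60%), which makes it central; the place on the way, in per cent of the stretch, is a second measure. At the transition state, how does C3-C5 stand against N9-O1? At the transition state, C3-C5 is less advanced than N9-O1.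

Now put your eye on C3 and on N9-O1. At 49% of the stretch of the path in which the bonds change, the electronic energy at B3LYP-D3(BJ)/ma-def2-SVP (with p functions on hydrogen) in a conductor-like polarizable continuum model of water is 21.3 kcal/mol above the minimum at the reactant end of the path, with C3-N9 at 2.00 Å (bond order 0.40), C3-C5 at 1.87 Å (0.36), N9-O1 at 2.28 Å (0.10).

Do C3-N9 and N9-O1 change together, or one after the other? Along the path C3-N9 lags behind N9-O1. Bond by bond, N9-O1 has made half of its change by 28% of the stretch of the path in which the bonds change, C3-C5 has made half of its change by 42% of that stretch and C3-N9 has made half of its change by 57% of that stretch.

Back to C3 and N9. At 97% of the stretch of the path in which the bonds change, the electronic energy at B3LYP-D3(BJ)/ma-def2-SVP (with p functions on hydrogen) in a conductor-like polarizable continuum model of water is 18.6 kcal/mol below the minimum at the reactant end of the path, with C3-N9 at 1.50 Å (bond order 0.87), C3-C5 at 2.14 Å (0.06), N9-O1 at 2.76 Å (0.01). The path goes on beyond the point at 97% of that stretch: the energy there is still 20.5 kcal/mol above the minimum at the product end of the path. The step comes with a -39.1 kcal/mol reaction energy at B3LYP-D3(BJ)/ma-def2-SVP (with p functions on hydrogen) in a conductor-like polarizable continuum model of water, in electronic energy, between the minima at the two ends of the path.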